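How high is the barrier of this ring closure, and which of its many numbers should I quote?

Begin with what the drawing shows: `Cc1cc(C)[c:9]([N:3]=[N+:1]=[N-:8])[n:6]c1>>Cc1cc(C)[c:9]2[n:6](c1)[n:8][n:1][n:3]2`. The azide group sits on C9 through N3, and C9 is bonded to the ring nitrogen N6. A methyl group sits on the ring carbon beside C9, and a second methyl group sits on a ring carbon two atoms along from the first. The new bond N6-N8 joins the end of the azide to that ring nitrogen. The product carries a five-membered ring fused to the six-membered ring.

The step drawn here, read from left to right, is an azide-tetrazole ring closure.

The forecaster reasoned that bending the linear azide to bring N8 within reach of N6 would cost real energy. It expected both methyl groups to make N6 a stronger nucleophile and so to lower that cost somewhat. The forecaster judged the energy balance between open azide and fused ring to be close, and it expected the methyl groups to tip that balance toward the closed form.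

Now we need numbers, and first a convention. Here the level is ωB97M-V/def2-TZVP//B3LYP-D3(BJ)/def2-SVP in the gas phase, energies are told in electronic energy and a barrier is measured from the reactant at its lowest located minimum, save where something else is named. The climb to the saddle point comes out as a 19.3 kcal/mol barrier at ωB97M-V/def2-TZVP//B3LYP-D3(BJ)/def2-SVP in the gas phase, in electronic energy, above the reactant at its lowest located minimum. The blind forecast of 25.0 kcal/mol for the barrier in electronic energy above the reactant at its lowest located minimum at ωB97M-V/def2-TZVP//B3LYP-D3(BJ)/def2-SVP in the gas phase came out 5.7 kcal/mol too high.

Now hold that saddle point fixed and change only the currency. Next comes an 18.8 kcal/mol barrier at ωB97M-V/def2-TZVP//B3LYP-D3(BJ)/def2-SVP in the gas phase, in electronic energy with zero-point energy, above the reactant at its lowest located minimum. Then comes an 18.2 kcal/mol barrier at ωB97M-V/def2-TZVP//B3LYP-D3(BJ)/def2-SVP in the gas phase, in enthalpy, above the reactant at its lowest located minimum. The next rung is a 19.9 kcal/mol barrier at ωB97M-V/def2-TZVP//B3LYP-D3(BJ)/def2-SVP in the gas phase, in free energy (harmonic, 1 atm), above the reactant at its lowest located minimum. A different handling of the low modes leads to a 19.5 kcal/mol barrier at ωB97M-V/def2-TZVP//B3LYP-D3(BJ)/def2-SVP in the gas phase, in free energy (low modes after Grimme, 1 atm), above the reactant at its lowest located minimum.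

A standard state names the reference at which each species is counted in a free energy, and for a dissolved species that reference is a fixed molar concentration rather than a fixed pressure. On that molar reference the harmonic treatment yields a 19.9 kcal/mol barrier at ωB97M-V/def2-TZVP//B3LYP-D3(BJ)/def2-SVP in the gas phase, in free energy (harmonic, 1 M), above the reactant at its lowest located minimum. The low-mode treatment there yields a 19.5 kcal/mol barrier at ωB97M-V/def2-TZVP//B3LYP-D3(BJ)/def2-SVP in the gas phase, in free energy (low modes after Grimme, 1 M), above the reactant at its lowest located minimum.

Where does the count start? One molecule reacts here, so no separated partners enter. The other starting point is a minimum of the path itself, and it yields a 19.3 kcal/mol barrier at ωB97M-V/def2-TZVP//B3LYP-D3(BJ)/def2-SVP in the gas phase, in electronic energy, above the minimum at the reactant end of the path.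

Last, consider where the step leads. The step ends with a -6.5 kcal/mol reaction energy at ωB97M-V/def2-TZVP//B3LYP-D3(BJ)/def2-SVP in the gas phase, in electronic energy, between the minima at the two ends of the path. A second functional yields a -0.4 kcal/mol reaction energy at B3LYP-D3(BJ)/def2-SVP in the gas phase, in electronic energy, between the minima at the two ends of the path. The same closure also carries a -6.5 kcal/mol reaction energy at ωB97M-V/def2-TZVP//B3LYP-D3(BJ)/def2-SVP in the gas phase, in electronic energy, between the reactant and the product, each at its lowest located minimum. The blind forecast of -3.0 kcal/mol for the reaction energy in electronic energy between the reactant and the product, each at its lowest located minimum at ωB97M-V/def2-TZVP//B3LYP-D3(BJ)/def2-SVP in the gas phase came out 3.5 kcal/mol too high.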